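Read as drawn, the reactant `[H]/[N:1]=[CH:4]\[C:5](=C)[CH:8](O)[CH3:9]` carries an imine whose nitrogen N1 bears one hydrogen and is doubly bonded to C4. C4 is joined to C5, which also holds a terminal methylene group. C5 is singly bonded to C8, a carbon that bears a hydroxyl group and the methyl carbon C9, and H9 is one of the hydrogens on C9. The products are `O[CH:8]=[CH2:9]` and `C=[C:5]=[CH:4][NH2:1]`. To get from one side to the other, N1-H9 forms, C9-H9 breaks and C8-C5 breaks. In the drawn structures C8-C9 rises to a double bond, C5-C4 rises to a double bond and C4-N1 drops to a single bond. The reacting atoms N1, C4, C5, C8, C9 and H9 form a ring of six atoms at the transition state.

From the structures alone, a forecaster expected a single cyclic transition state and therefore a path in one stage. The forecaster reasoned that the hydroxyl group on C8 would stabilise positive character growing there as the link to C5 stretches. It reasoned that the nitrogen-bearing fragment could take up negative character, and that the nitrogen would then accept H9 readily. The forecaster concluded that the carbon-carbon cleavage should run before the loss of H9 from C9. The forecaster judged the step to be endothermic, so it expected a late transition state. For the barrier, the forecaster thought that the hydroxyl group and the nitrogen would give some help, while the cumulated product should keep the value high.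

Two conventions are needed to follow the path: bond orders are Wiberg bond orders in the IAO basis and charges are IAO charges, and what follows is electronic energy at B3LYP-D3(BJ)/def2-SVP in the gas phase wherever nothing else is named, with each barrier counted from the minimum at the reactant end of the path.

What is there to look at near the reactant end of the stretch? The three bonds that are made or cleaved, and the price paid so far: at 24% of the stretch of the path in which the bonds change the electronic energy at B3LYP-D3(BJ)/def2-SVP in the gas phase is 44.3 kcal/mol above the minimum at the reactant end of the path, with N1-H9 at 1.83 Å (bond order 0.06), C9-H9 at 1.10 Å (0.89), C8-C5 at 1.97 Å (0.75).

The next thing to locate is the summit. The calculation gives a 69.5 kcal/mol barrier in electronic energy above the minimum at the reactant end of the path at B3LYP-D3(BJ)/def2-SVP in the gas phase. On the same geometries it gives a 75.9 kcal/mol barrier in electronic energy above the minimum at the reactant end of the path at ωB97M-V/def2-TZVP//B3LYP-D3(BJ)/def2-SVP in the gas phase. On the height of the barrier, the blind forecast of 41.0 kcal/mol for the barrier in electronic energy above the minimum at the reactant end of the path at B3LYP-D3(BJ)/def2-SVP in the gas phase came out 28.5 kcal/mol too low. In the calculation, the transition state comes at 64% of the stretch of the path in which the bonds change. On its character, the blind forecast that the transition state would be late does not hold: judged by how far the bond changes have come, the transition state is central.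

Beyond the summit the question is where H9 now stands between C9 and N1, and what remains between C8 and C5: at 75% of the stretch of the path in which the bonds change the electronic energy at B3LYP-D3(BJ)/def2-SVP in the gas phase is 63.5 kcal/mol above the minimum at the reactant end of the path, with N1-H9 at 1.08 Å (bond order 0.73), C9-H9 at 1.65 Å (0.17), C8-C5 at 2.37 Å (0.16).

How do the three changes distribute themselves along the stretch? The calculation locates a midpoint for each: C8-C5 is half changed at 53% of the stretch of the path in which the bonds change, and C9-H9 is half changed at 64% of that stretch. For the new bond to nitrogen, N1-H9 is half changed at 65% of that stretch. On the sequence, the blind forecast that C8-C5 would change before C9-H9 along the path has the numbers leaning in its favour: they put C8-C5 ahead, though not by enough on every measure for a firm call. On the overall form of the path, the forecast that the path would run in one stage holds: along the path the bonds change in one stage.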